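Which bonds have to be made and broken in `C[C:8]1=[C:6](F)[CH2:9][CH:1]=[CH:4][CH2:3]1>>C[c:8]1[c:6](F)[cH:9][cH:1][cH:4][cH:3]1.[H][H]`? The step drawn here, read from left to right, is a loss of dihydrogen from a cyclohexa-1,4-diene to an arene. You make one bond, H9-H3, and you break two, H9-C9 and C3-H3. Where do those hydrogens sit? The reactant is a six-membered carbon ring with double bonds drawn at C6-C8 and C4-C1, and its methylene carbons, C9 and C3, stand opposite each other across the ring. What do their neighbours carry? C9 is bonded to C6, which bears fluorine, and C3 is bonded to C8, which bears the methyl group. And the ring bonds? C9-C6, C9-C1, C8-C3 and C3-C4 gain double-bond character, and C6-C8 and C4-C1 lose some. The products are dihydrogen and a new arene ring in which C9 and C3 each bear one hydrogen. Both barriers are electronic energies in the gas phase, counted from the reactant at its lowest located minimum, on geometries from B3LYP-D3(BJ)/def2-SVP. From B3LYP-D3(BJ)/def2-SVP to ωB97M-V/def2-TZVP this step's barrier goes from 50.2 kcal/mol to 54.0 kcal/mol: by +3.8 kcal/mol. The median move among 117 steps of its class computed alike is +3.7 kcal/mol; between +3.2 kcal/mol and +4.0 kcal/mol fall eight of ten moves: this step lies inside that span. Take what B3LYP-D3(BJ)/def2-SVP gives for the barrier of a next step computed alike, add the class's median, and the result estimates the ωB97M-V/def2-TZVP barrier within an allowance of 0.5 kcal/mol: of the steps counted, eight of ten or more bear that out. With nothing added this step's barriers at B3LYP-D3(BJ)/def2-SVP and at ωB97M-V/def2-TZVP lie 3.8 kcal/mol apart; counting the median in, the sum is 53.9 kcal/mol, the distance 0.1 kcal/mol: within the allowance. The 117 steps counted include this step.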